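`C[C:4]([CH:1]=[CH2:9])=[CH2:2].N#C[C:8]#[CH:6]>>C[C:4]1=[CH:1][CH2:9][C:8](C#N)=[CH:6][CH2:2]1`

`CCC[C:4]([CH:1]=[CH2:9])=[CH2:2].N#C[C:8]#[CH:6]>>CCC[C:4]1=[CH:1][CH2:9][C:8](C#N)=[CH:6][CH2:2]1`

As drawn, from left to right, either reaction is a Diels-Alder reaction with an alkyne as the dienophile.

Same in both: the alkyne, the diene carbons C9, C1, C4 and C2, and every bond change. The alkyne is a terminal one, with a cyano group on C8 and a hydrogen on C6. The diene is an open chain of four carbons, with C9-C1 and C4-C2 as its double bonds and C1-C4 as the single bond between them. New bonds: C9-C8 forms and C2-C6 forms. No bond breaks outright. The rest is a reshuffling of the multiple bonds: C9-C1 drops to a single bond, C4-C2 drops to a single bond, C1-C4 rises to a double bond, and the C8-C6 triple bond ends up as a double bond.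

The one thing changed is the group on C4: a methyl group in the methyl member, a straight propyl chain in the propyl member. C4 takes part in neither new bond, but its neighbour C2 does, which puts the group next to an atom that gains a bond.

Each product is a cyclohexadiene, a six-membered ring of C2, C4, C1, C9, C8 and C6, with C9 and C2 as its methylene carbons.

The two barriers have the same kind of zero: the separated molecules; no structure is optimised anew for either level: the geometries are those of B3LYP-D3(BJ)/def2-SVP; two barriers that lie 1.0 kcal/mol or less apart count as too close to call; the kind of energy and the medium stay the same throughout: electronic energy, in the gas phase.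

At B3LYP-D3(BJ)/def2-SVP one finds a barrier of 13.3 kcal/mol for the methyl member and of 12.2 kcal/mol for the propyl member; the gap is 1.1 kcal/mol, and the lower barrier is the propyl member's.

At ωB97M-V/def2-TZVP the calculation gives 19.9 kcal/mol for the methyl member and 18.8 kcal/mol for the propyl member, a gap of 1.1 kcal/mol with the propyl member as the lower.

Set against B3LYP-D3(BJ)/def2-SVP, ωB97M-V/def2-TZVP moves the methyl member's barrier by +6.6 kcal/mol and the propyl member's by +6.6 kcal/mol: taken as the propyl member's barrier less the methyl member's, the gap is -1.1 kcal/mol before the change and after, the same to the tenth.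

Over 215 counted pairs, made of 239 reactions of this class, the median size of a barrier's move is 5.9 kcal/mol, that of a gap's move 0.5 kcal/mol; 1.0 kcal/mol or less is the move of eight gaps in ten; 138 of the pairs have a gap that is called at B3LYP-D3(BJ)/def2-SVP: at ωB97M-V/def2-TZVP the order is kept in 113 of these, turned round in 1 and too close to call in 24; the class's count takes in this pair too.

When a further pair of the class is taken up, the estimate of the gap at ωB97M-V/def2-TZVP is the gap at B3LYP-D3(BJ)/def2-SVP, to within 1.0 kcal/mol in eight cases of ten; the barriers themselves move at least twice as far: 5.9 kcal/mol in the median against 0.5 kcal/mol; these numbers leave aside how near either level comes to the truth.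

For this pair the gap's move is 0.0 kcal/mol: within the 1.0 kcal/mol that covers eight cases of ten; the pair's order holds: the propyl member has the lower barrier at B3LYP-D3(BJ)/def2-SVP and at ωB97M-V/def2-TZVP.

How often such an estimate holds was counted on some computed cases of the class; for further cases it may hold less often.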